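The methoxy member is `CO/[C:3]([CH3:9])=[CH:1]/[C:7](C)=[O:2]>>CO[C:3](=[CH2:9])/[CH:1]=[C:7](/C)[OH:2]`, and the 2-furyl member is `C[C:7](=[O:2])/[CH:1]=[C:3](/c1ccco1)[CH3:9]>>C/[C:7]([OH:2])=[CH:1]/[C:3](c1ccco1)=[CH2:9]`. Taken from left to right as drawn, the one reaction is a [1,5] sigmatropic shift of hydrogen from a methyl group, cis to the carbonyl group, to the oxygen of an enone or enal, giving a dienol and so is the other.

The one change between the two structures: the methoxy member has a methoxy group on C3, and the 2-furyl member has a 2-furyl ring there, bonded through the ring carbon next to the ring oxygen. Everything else in the drawing is shared, so the rest of these notes goes for both. Left-hand side: an enone, with O2 double-bonded to C7, C7 single-bonded to C1, C1 double-bonded to C3, and C3 holding the methyl carbon C9, which bears H9. Right-hand side: a dienol, with the former H9 on O2 as a hydroxyl hydrogen and C9 as a methylene end. New on the right is the H9-O2 bond; gone is the H9-C9 bond. Also worth writing down: C9-C3 rises to a double bond, C1-C7 rises to a double bond, C3-C1 drops to a single bond, and C7-O2 drops to a single bond. The changed group sits directly on C3 on each side, and C3 is an atom whose bonds change. C9 and C1 are the neighbours of C3 in the chain, with O2 and H9 further off from the group.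

Either member's reaction energy is a difference between the reactant and the product, each at its lowest located minimum: right-hand side less left-hand side; the four numbers rest on the structures optimised at B3LYP-D3(BJ)/def2-SVP, on which the harmonic frequencies are computed at the same level; a difference of 1.0 kcal/mol or less is too close to call; above that, the lower reaction energy is the more negative or less positive one; neither the level nor the medium changes: each number is a reaction energy at B3LYP-D3(BJ)/def2-SVP in the gas phase; in the free energies the temperature is 298.15 K and each molecule is an ideal gas at 1 atm. The reaction energies in electronic energy are 9.4 kcal/mol (the methoxy member) and 13.9 kcal/mol (the 2-furyl member), so that the methoxy member lies 4.5 kcal/mol lower. The methoxy member has a reaction energy of 11.1 kcal/mol in free energy, the 2-furyl member one of 15.3 kcal/mol, so that the methoxy member lies 4.2 kcal/mol lower. Subtracting the methoxy member's reaction energy from the 2-furyl member's gives the energy of a formal exchange: the 2-furyl member's reaction forwards, the methoxy member's backwards. The step from electronic energy to free energy changes the reaction energy of the methoxy member by +1.7 kcal/mol and that of the 2-furyl member by +1.4 kcal/mol; with its sign, the difference is +4.5 kcal/mol before and +4.2 kcal/mol after the change, 0.3 kcal/mol apart. For this class the count runs over 75 pairs, which draw on 67 reactions: this change of the kind of energy shifts a reaction energy by 1.5 kcal/mol and the difference within a pair by 0.3 kcal/mol, median sizes; in eight pairs out of ten the difference changes by at most 0.5 kcal/mol; of 44 pairs with a lower member in electronic energy, that member is still the lower in free energy in 39, the other one in none, and the call is too close in 5; that count includes this pair. On a further pair from this class, the difference in free energy can be put equal to the one in electronic energy, a rule that is off by 0.5 kcal/mol or less eight times out of ten; the lower member stays the lower in 39 of 44 pairs that can be ranked; single reaction energies are shifted at least twice as much, 1.5 kcal/mol against 0.3 kcal/mol in the median; the accuracy of the harmonic treatment is not what these counts test. In this pair the difference changes by 0.3 kcal/mol, within the rule's 0.5 kcal/mol; the methoxy member stays the lower member, in electronic energy and in free energy.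

How often such an estimate holds was counted on some computed cases of the class; for further cases it may hold less often.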